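`COC(=O)O[C:9](=[CH2:7])[CH2:8][O:5][C:4]#[N:2]>>COC(=O)O[C:9]([CH2:7][N:2]=[C:4]=[O:5])=[CH2:8]`

`c1ccc(C[C:9](=[CH2:7])[CH2:8][O:5][C:4]#[N:2])cc1>>c1ccc(C[C:9]([CH2:7][N:2]=[C:4]=[O:5])=[CH2:8])cc1`

The two reactions shown share their class: either one, taken from left to right as drawn, is a [3,3]-sigmatropic rearrangement of an allylic cyanate or thiocyanate to an isocyanate or isothiocyanate.

One group separates the two reactions: C9 bears a methoxycarbonyloxy group in the methoxycarbonyloxy member and a benzyl group in the benzyl member. On the left-hand side of each reaction stands an allylic cyanate, with O5 on C8 and the cyanate carbon C4 on O5. On the right-hand side stands an allylic isocyanate, with the isocyanate nitrogen N2 on C7. The same changes apply to both members. N2-C7 forms and O5-C8 breaks. C4-O5 rises to a double bond, and N2-C4 is drawn triple on the left-hand side and double on the right-hand side. C8-C9 rises to a double bond, and C9-C7 drops to a single bond. The changed group sits on C9 on both sides of each reaction, directly on an atom whose bonds change. C9 also stands next to C7 and C8, the carbons of the new bond to N2 and the broken bond to O5. The methoxycarbonyloxy group is attached to C9 through an oxygen atom, the benzyl group through its methylene carbon. The remaining atoms of each group stand further off, and no bond among them changes.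

A difference of 1.0 kcal/mol or less is too close to call; above that, the lower reaction energy is the more negative or less positive one; what is compared throughout is the electronic reaction energy in the gas phase; structures are not part of the comparison: reactants and products are those optimised at B3LYP-D3(BJ)/def2-SVP for both levels; either member's reaction energy is a difference between the reactant and the product, each at its lowest located minimum: right-hand side less left-hand side. At B3LYP/def2-SVP the reaction energy of the methoxycarbonyloxy member is -31.5 kcal/mol and that of the benzyl member -30.2 kcal/mol: the methoxycarbonyloxy member is lower in reaction energy by 1.3 kcal/mol. At B3LYP-D3(BJ)/def2-SVP the methoxycarbonyloxy member shows a reaction energy of -31.5 kcal/mol, the benzyl member one of -31.2 kcal/mol; with a difference of 0.3 kcal/mol no lower member is named. The benzyl member's reaction energy less the methoxycarbonyloxy member's equals the energy of an exchange on paper, in which the benzyl member's reaction runs forwards and the methoxycarbonyloxy member's backwards. The shifts from B3LYP/def2-SVP to B3LYP-D3(BJ)/def2-SVP are 0.0 kcal/mol (the methoxycarbonyloxy member) and -1.0 kcal/mol (the benzyl member); that takes the difference from +1.3 kcal/mol to +0.3 kcal/mol: a change of 1.0 kcal/mol. For 206 pairs from 148 reactions of the class, a pair's difference changes by a median of 0.7 kcal/mol, against 1.0 kcal/mol for a reaction energy alone, both as sizes; in eight pairs out of ten the change is 1.4 kcal/mol or less; a lower member can be named at B3LYP/def2-SVP in 144 pairs: at B3LYP-D3(BJ)/def2-SVP the same member is lower in 125, the other in none, and the call is too close in 19; this pair was itself counted. If a further pair from the class is to be judged, carry the difference at B3LYP/def2-SVP over unchanged; eight times out of ten the difference at B3LYP-D3(BJ)/def2-SVP lies within 1.4 kcal/mol of that; the lower member stays the lower in 125 of 144 pairs that can be ranked; the 0.7 kcal/mol of a difference compares with 1.0 kcal/mol for a reaction energy on its own: larger, though not double; what is measured is the change of level, not the error of either level. Carried over unchanged, this pair's difference would be off by 1.0 kcal/mol, within the 1.4 kcal/mol allowed; and a ranking is possible at B3LYP/def2-SVP (the methoxycarbonyloxy member lower) but not at B3LYP-D3(BJ)/def2-SVP.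

How often such an estimate holds was counted on some computed cases of the class; for further cases it may hold less often.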